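Let us put the reactant `[H]/N=[C:1]([C:8](N)=O)\[C:7](N)=[CH:3]/N` on the board and read off what sits where. C1 is an imine carbon: it is doubly bonded to a nitrogen that bears one hydrogen, and it carries two carbon neighbours, C8 and C7. C8 is the carbon of a carboxamide group, with its oxygen and its amino group. C7 bears an amino group and is doubly bonded to C3, and C3 has one hydrogen and an amino group of its own. In the product `N=[C:1]=[C:7](N)[CH:3](N)[C:8](N)=O` the carboxamide carbon stands on C3. On the way C8-C3 forms and C8-C1 breaks. C7-C3 drops to a single bond, and C1-C7 rises to a double bond, so C1 ends up with a double bond on each side. The reacting atoms C8, C1, C7 and C3 make a ring of four atoms at the transition state.

What would one expect from these drawings alone? The forecaster reasoned that C3 is the electron-rich end of the chain and that C8 is the electrophilic partner. It reasoned that C3 should reach for C8 while C8 would still be bound to C1, so C8-C3 was expected to change before C8-C1. The forecaster thought the product would lie above the reactant, because the conjugated chain would be cut there. From this the forecaster inferred that the transition state would be late. The forecaster pictured a bridged arrangement that should be costly, and it thought that help from the enamine and the carbonyl group would ease the cost. The forecaster expected no intermediate on the way, so the path should cross one saddle in one continuous stage.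

Now we walk along the path. Two conventions go up in the corner of the board. For the energies, energies are given in electronic energy at B3LYP-D3(BJ)/def2-SVP in the gas phase, unless something else is named, and a barrier is counted from the minimum at the reactant end of the path. For the bonds, bond orders are Wiberg bond orders in the IAO basis.

We keep our eyes on C8 and its two partners, C3 and C1. Our opening stop on the walk is this: 26% into the stretch of the path in which the bonds change, the electronic energy at B3LYP-D3(BJ)/def2-SVP in the gas phase stands at 62.3 kcal/mol above the minimum at the reactant end of the path; C8-C3 is 2.26 Å long (bond order 0.13), C8-C1 is 1.57 Å long (0.86).

Where is the top, and how high is it? The transition state lies at 61% of the stretch of the path in which the bonds change. For the climb the calculation gives a barrier in electronic energy above the minimum at the reactant end of the path at B3LYP-D3(BJ)/def2-SVP in the gas phase that comes to 94.7 kcal/mol. A second level on the same geometries yields a barrier in electronic energy above the minimum at the reactant end of the path at ωB97M-V/def2-TZVP//B3LYP-D3(BJ)/def2-SVP in the gas phase that comes to 88.4 kcal/mol. On the height of the climb, the blind forecast of 42.0 kcal/mol for the barrier in electronic energy above the minimum at the reactant end of the path at B3LYP-D3(BJ)/def2-SVP in the gas phase lies 52.7 kcal/mol under the calculated value. The blind forecast that the transition state would be late does not hold: judged by how far the bond changes have come, the transition state is central.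

Beyond the top we look once more at where C8 stands between its two partners. Close to the product end, 98% into the stretch of the path in which the bonds change, the electronic energy at B3LYP-D3(BJ)/def2-SVP in the gas phase stands at 66.2 kcal/mol above the minimum at the reactant end of the path; C8-C3 is 1.57 Å long (bond order 0.88), C8-C1 is 2.31 Å long (0.09).

Do the two bonds to C8 change one by one? C8-C3 reaches half of its change at 53% of the stretch of the path in which the bonds change, and C8-C1 reaches half of its change at 63% of that stretch. As to the sequence, the blind forecast that C8-C3 would change before C8-C1 along the path has the numbers leaning in its favour: they put C8-C3 ahead, though not by enough on every measure for a firm call. What remains is the shape of the path as a whole: the forecast that the path would run in one stage holds: the path has a single stage.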